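Notes to self, one step, worked from the drawing. What the forecaster could see: the structures, the bonds that change, the level and the medium. What it could not see: any number of the calculation.

The step as drawn: `CC(C)(C)[C:10]1=[CH:5][C@@H:7]2[O:2][C:4](=O)[C@@:9]1(C(F)(F)F)[CH:3]=[CH:6]2>>O=[C:4]=[O:2].CC(C)(C)[c:10]1[c:9](C(F)(F)F)[cH:3][cH:6][cH:7][cH:5]1`. The step drawn here, read from left to right, is a retro-Diels-Alder loss of carbon dioxide from the bicyclic adduct of a 2-pyrone and an alkyne.

Read the left side slowly. The reactant is a bicycle with C7 and C9 as bridgeheads. Three bridges run between them: C5 and C10, joined by a double bond; C6 and C3, joined by a double bond; and the lactone bridge of O2 and C4, where C4 is a carbonyl carbon. C10 bears the tert-butyl group and C9 bears the trifluoromethyl group, so those two groups stand on neighbouring carbons. The two bonds that break are C9-C4 and C7-O2. O2 and C4 leave with the carbonyl oxygen as carbon dioxide. No new sigma bond is drawn. The carbons C9, C10, C5, C7, C6 and C3 form a ring on both sides of the arrow. On the right that ring is a benzene ring.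

Now the forecast. The forecaster reasoned that breaking C7-O2 would put partial positive character on an allylic C7 that could accommodate it. It thought the oxygen end would take on carboxylate-like negative character. The forecaster argued that positive character on C9 would sit badly beside the electron-withdrawing trifluoromethyl group. It expected C7-O2 to be clearly longer than C9-C4 at the transition state. The forecaster reasoned that two sigma bonds breaking at once would have to be paid for in the barrier. It judged that a strongly exergonic step would reach its transition state before the midpoint in energy. It also thought the bonds would already be stretched there. The forecaster concluded that the position would be central.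

Now the calculation, bond by bond. Start with the carbon-carbon bond. The optimised reactant has C9-C4 measuring 1.57 Å at the reactant end of the path, and the saddle point has C9-C4 measuring 1.79 Å at the transition state. The forecast of 2.05 Å for C9-C4 was 0.26 Å too long.

Next, the carbon-oxygen bond. Its starting point is C7-O2 measuring 1.47 Å at the reactant end of the path, and the saddle point has C7-O2 measuring 1.92 Å at the transition state. The forecast of 2.15 Å for C7-O2 was 0.23 Å too long.

Now the height of the step. Barriers are counted from the minimum at the reactant end of the path; unless something else is named they are given in free energy (harmonic, 1 atm), in the gas phase, at ωB97M-V/def2-TZVP//B3LYP-D3(BJ)/def2-SVP. The two ends of the path are separated by a reaction energy in free energy (harmonic, 1 atm) between the minima at the two ends of the path at ωB97M-V/def2-TZVP//B3LYP-D3(BJ)/def2-SVP in the gas phase that comes to -50.8 kcal/mol.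

What does a continuum medium do to the barrier? Going from the gas phase to the SMD (solvation model based on density) continuum model of acetonitrile at B3LYP-D3(BJ)/def2-SVP, in electronic energy, moves the barrier, counted from the reactant at its lowest located minimum, by 0.8 kcal/mol, which counts as about the same. Going from the gas phase to the SMD (solvation model based on density) continuum model of toluene at B3LYP-D3(BJ)/def2-SVP, in electronic energy, moves the barrier, counted from the reactant at its lowest located minimum, by 0.4 kcal/mol, which counts as about the same.

Now the barrier across the methods. On the geometries optimised at B3LYP-D3(BJ)/def2-SVP, the saddle point's and those of the minima on both sides, the barrier in free energy (harmonic, 1 atm) above the minimum at the reactant end of the path in the gas phase comes to 12.4 kcal/mol at B3LYP-D3(BJ)/def2-SVP, 12.4 kcal/mol at B3LYP/6-31G(d), 11.8 kcal/mol at B3LYP-D3(BJ)/6-31G(d), 15.8 kcal/mol at ωB97X-D/6-311+G(d,p) and 17.4 kcal/mol at ωB97M-V/def2-TZVP. The blind forecast of 27.0 kcal/mol for the barrier in free energy (harmonic, 1 atm) above the minimum at the reactant end of the path at ωB97M-V/def2-TZVP//B3LYP-D3(BJ)/def2-SVP in the gas phase was 9.6 kcal/mol too high.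

Last question: what does the saddle point look like? The charges are IAO charges and the bond orders are of Wiberg's kind, in the IAO basis, at B3LYP-D3(BJ)/def2-SVP. The two breaking bonds stand at a bond order of 0.62 for C9-C4 at the transition state and a bond order of 0.44 for C7-O2. Around the carbon ring the saddle point has a bond order of 1.73 for C3-C6 and a bond order of 1.67 for C10-C5, and the departing unit has a bond order of 1.42 for O2-C4. C9-C4 has made 30% of its change in bond order, and C7-O2 has made 50% of its change in bond order. On average the two breaking bonds stand at 40% of their change in bond order. The pair comes with a synchronicity of 0.75 at the transition state. Along the path the bonds change in one stage. The blind forecast that the transition state would be central does not hold: the transition state is early.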